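Which bonds change in the step `C/[C:8]([O:2]N)=[C:6](\N)[C:9]#N>>C[C:8]#[C:6]N.N#[C:9][O:2]N`, and what barrier does that step carry? At the saddle point the reacting atoms form a ring of four atoms: C8, O2, C9 and C6. The class of this step gathers steps that start from one molecule, drawn from a public data set and recomputed at one level, in each of which, as here, a carbon-oxygen bond forms, a carbon-carbon bond breaks, a carbon-oxygen bond breaks and a carbon-carbon double bond becomes a triple bond. For the class it counts which bonds change and which of them share an atom, nothing else in the molecule; no member has more than 10 non-hydrogen atoms.

The reactant is an alkene built on the C8-C6 double bond. C8 bears a methyl group and O2, and O2 in turn carries an amino group. C6 bears an amino group of its own and the cyano group, attached through C9. Between these atoms the new bond O2-C9 forms, joining the oxygen to the cyano carbon. C6-C9 breaks, which parts the cyano group from C6. C8-O2 breaks, which parts the oxygen from C8. C8-C6 rises to a triple bond. One molecule gives two. The first product is an alkyne, with the new triple bond between C8, now bearing the methyl group alone, and C6, now bearing the amino group alone. In the second product, O2 stands between the amino group and C9, by way of the new bond O2-C9.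

The two barriers are taken from the minimum at the reactant end of the path; one level serves throughout, B3LYP-D3(BJ)/def2-SVP in the gas phase, for geometries and harmonic frequencies too; in this class one molecule passes through the saddle point. At absolute zero the vibrations still hold energy, the zero-point energy; its change up to the saddle point corrects the electronic barrier. For this step the calculation gives 78.1 kcal/mol in electronic energy and 75.8 kcal/mol with zero-point energy: its correction is -2.3 kcal/mol. The class is counted over 78 steps: their median correction is -3.4 kcal/mol, and four in five of them fall between -4.2 kcal/mol and -2.4 kcal/mol; the step told here lies over that range. An estimate for a further step of the class: its electronic barrier with 3.4 kcal/mol taken off, give or take 1.0 kcal/mol; at least four counted steps in five bear that out. The rule's answer for this step is 74.7 kcal/mol, the calculated barrier 75.8 kcal/mol; they part by 1.1 kcal/mol: outside the margin.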